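`[CH2:8]=[N+:5]=[N-:1].CN(Cc1ccccc1)[C:4]#[N:9]`

Groups first, straight off the drawing. C8 of diazomethane carries two hydrogens and is bonded to N5, and the chain ends at N1. C4 of the cyano group is bonded to an unlabelled amine nitrogen that carries a methyl group and a benzyl group, and N9 at the other end of the cyano group has no substituent. The step as drawn: `[CH2:8]=[N+:5]=[N-:1].CN(Cc1ccccc1)[C:4]#[N:9]>>CN(Cc1ccccc1)[C:4]1=[N:9][N:1]=[N:5][CH2:8]1`. The step drawn here, read from left to right, is a 1,3-dipolar cycloaddition of a diazo compound to a nitrile.

Diazomethane is a chain of three atoms, C8, N5 and N1, with a formal plus charge on N5 and a formal minus charge on N1. The other molecule is a cyanamide: C4-N9 is a carbon-nitrogen triple bond, and its carbon sits on the amine nitrogen. The phenyl ring of the benzyl group is one methylene away from that amine nitrogen and stays as drawn on both sides of the arrow, as do the methyl group and the amine nitrogen's bonds.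

Two bonds form: C8-C4 joins the carbon end of the chain to the cyano carbon, and N1-N9 joins the terminal nitrogen of the chain to the cyano nitrogen. No bond breaks. C8-N5 drops to a single bond, and C4-N9 drops to a double bond. N5-N1 is drawn as a double bond on both sides of the arrow. At the saddle point, the reacting atoms C8, N5, N1, N9 and C4 form a ring of five atoms.

The product has no formal charges. In its new ring, C8 is a methylene carbon with both its hydrogens, C4 bears the amine nitrogen outside the ring, and N9, N1 and N5 carry no substituent.

In this class two molecules meet at the saddle point; level, geometries and harmonic frequencies: B3LYP-D3(BJ)/def2-SVP, gas phase; both barriers count from the separated molecules. Added here is the change in zero-point energy, the energy that a molecule's vibrations keep even at absolute zero. The barrier goes from 17.3 kcal/mol in electronic energy to 19.2 kcal/mol with zero-point energy: by +1.9 kcal/mol. Over 47 counted reactions of the class: a median of +1.4 kcal/mol, +0.9 kcal/mol to +1.8 kcal/mol for four in five. Adding 1.4 kcal/mol to the electronic barrier of each of these reactions gave the one with zero-point energy to within 0.5 kcal/mol in at least four cases in five: the margin to keep. This reaction's own sum, 18.7 kcal/mol, misses the computed 19.2 kcal/mol by 0.5 kcal/mol: inside the margin.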